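Look at what sits on the reacting atoms in this reaction as drawn: `C[C:4]#[N+:3][N-:2][C:8](c1ccncc1)=[O:9]>>C[c:4]1[n:3][n:2][c:8](-c2ccncc2)[o:9]1`. As drawn, from left to right, this step is a ring closure of an N-acyl nitrile imine to a 1,3,4-oxadiazole.

What does C4 carry? A methyl group, and a triple bond to N3. N3 bears the formal plus charge and has N2 as its other neighbour. N2 bears the formal minus charge and has a single bond to C8. And C8? It is a carbonyl carbon, with a double bond to O9, the single bond to N2, and a third bond to a pyridine ring, which it meets at the ring carbon para to the ring nitrogen. The chain therefore runs from the methyl group through C4, N3, N2 and C8 to O9, and the one ring in the reactant is the pyridine ring.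

Which bonds change? One bond forms: C4-O9, between the two ends of that chain. No bond breaks as drawn, and the other three changes are changes of order. C4-N3 loses its triple bond, C8-O9 drops to a single bond, and N2-C8 gains double-bond character.

What is new in the product, `C[c:4]1[n:3][n:2][c:8](-c2ccncc2)[o:9]1`? A five-membered ring, with O9 between C4 and C8 and with N2 and N3 side by side, and both formal charges are gone. C4 now bears the methyl group and C8 the pyridine ring, and each of the two is bonded to O9 and to one ring nitrogen. No atom enters or leaves: reactant and product are isomers.

The geometries come from B3LYP-D3(BJ)/def2-SVP; the barriers, electronic energies in the gas phase, count from the reactant at its lowest located minimum. This step's barrier reads 7.1 kcal/mol at B3LYP-D3(BJ)/def2-SVP and 6.5 kcal/mol at B3LYP-D3(BJ)/def2-TZVP, a move by -0.6 kcal/mol. For that change the class's median is -0.2 kcal/mol over 97 steps computed alike; eight of ten lie between -0.9 kcal/mol and -0.1 kcal/mol; this step lies inside that span. A small median move, -0.2 kcal/mol: what counts on a next step of this class computed alike is the allowance, 0.7 kcal/mol around the barrier at B3LYP-D3(BJ)/def2-SVP with the median added: it held in eight of ten or more of these steps. For this step too the sum came within the allowance: 6.9 kcal/mol, 0.4 kcal/mol from its barrier at B3LYP-D3(BJ)/def2-TZVP; with nothing added the two barriers lie 0.6 kcal/mol apart; this step is one of the 97 steps counted.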